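Which bonds have to be made and broken in `CO[C:9]([O:6][CH2:7][C:1](c1cccnc1)=[CH2:4])=[S:3]>>CO[C:9](=[O:6])[S:3][CH2:4][C:1](c1cccnc1)=[CH2:7]`? You must make S3-C4 and break O6-C7. As drawn, from left to right, this step is a [3,3] rearrangement of an O-allylic thiono compound to the S-allylic thiolo compound, drawn as one step.

What are you looking at on the left? That is `[CH2:4]=[C:1]([CH2:7][O:6][C:9](=[S:3])OC)c1cccnc1`. Start at C9: it carries a methoxy group, a double bond to S3 and a single bond to O6. From O6 you reach the methylene carbon C7, and C7 is bound to C1. What sits on C1? A pyridine ring, joined through the ring carbon meta to the nitrogen, and a double bond to C4, a methylene end with no other substituent.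

And on the right? That is `[CH2:7]=[C:1]([CH2:4][S:3][C:9](=[O:6])OC)c1cccnc1`. Here S3 bears C4 through the new bond, and O6 has no carbon partner beyond C9. S3-C9 drops to a single bond, while C9-O6 rises to a double bond. In the allylic part, C1-C4 drops to a single bond, leaving C4 as a methylene group between S3 and C1, and C7-C1 rises to a double bond, leaving C7 as the methylene end.

Both levels are run on one set of geometries, from B3LYP-D3(BJ)/def2-SVP; each reaction energy is taken between the reactant and the product, each at its lowest located minimum; the energies are electronic, in the gas phase. For this step the calculation gives a reaction energy of -14.6 kcal/mol at B3LYP-D3(BJ)/def2-SVP and of -17.1 kcal/mol at B3LYP-D3(BJ)/def2-TZVP: the reaction energy shifts by -2.5 kcal/mol. For this class (367 counted steps), shifts run from -2.7 kcal/mol to -1.8 kcal/mol in eight cases of ten, with a median of -2.3 kcal/mol; this step is among those counted and lies inside that span. With a further step of this class in hand, its reaction energy at B3LYP-D3(BJ)/def2-SVP less 2.3 kcal/mol stands for the one at B3LYP-D3(BJ)/def2-TZVP, with a margin of 0.5 kcal/mol, as far as that span reaches from the median; the margin is on the shift between the two levels alone, not on how accurate either level is. Applied to this step, the rule turns -14.6 kcal/mol into -16.9 kcal/mol (less 2.3 kcal/mol), where B3LYP-D3(BJ)/def2-TZVP gives -17.1 kcal/mol; the difference, 0.2 kcal/mol, is inside the margin; if the 2.3 kcal/mol is left out, the gap comes to 2.5 kcal/mol.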